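`CC[c:6]1o[cH:3][cH:7][cH:9]1.C[N:2]=[O:1]>>CC[C@@:6]12O[C@@H:3]([CH:7]=[CH:9]1)[N:2](C)[O:1]2`

`Cl[c:6]1o[cH:3][cH:7][cH:9]1.C[N:2]=[O:1]>>C[N:2]1[C@@H:3]2O[C@@:6](Cl)([CH:9]=[CH:7]2)[O:1]1`

One class holds both reactions shown: taken from left to right as drawn, either one is a hetero-Diels-Alder reaction of a diene with a heterodienophile.

A single change separates the two structures: the ethyl group on C6 of the ethyl member is a chlorine atom in the chloro member. On the left-hand side of each reaction stand two separate molecules: a furan ring bearing that group at C6, and nitrosomethane, whose nitrogen N2 carries a methyl group and is double-bonded to O1. On the right-hand side of each stands one bicyclic molecule. It has two bonds that the left-hand side lacks: C3-N2 forms between the ring carbon C3 and the nitrogen, and C6-O1 forms between the ring carbon C6 and the oxygen. The ring oxygen bridges C3 and C6 on this side, and a six-membered ring runs through C3, N2, O1, C6, C9 and C7. Of the bonds as drawn, none is lost outright. C3-C7 drops to a single bond, C9-C6 drops to a single bond, and N2-O1 drops to a single bond, while C7-C9 rises to a double bond. The changed group sits directly on C6, one of the atoms whose bonds change, on both sides of each reaction: on the left-hand side C6 holds it beside the ring oxygen and C9, on the right-hand side beside the ring oxygen, C9 and O1.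

Two reaction energies within 1.0 kcal/mol of each other are too close to call; otherwise the more negative one is named as the lower; for both members the reaction energy is taken between the separate, relaxed molecules of the two sides, right-hand side less left-hand side; the level B3LYP-D3(BJ)/def2-SVP and electronic energy are common to the four reaction energies; the same structures, those optimised in the gas phase, are used in both media. In the gas phase the reaction energy of the ethyl member is -6.0 kcal/mol and that of the chloro member -4.8 kcal/mol; the ethyl member's reaction energy is the lower of the two, by 1.2 kcal/mol. The reaction energies in a conductor-like polarizable continuum model of acetonitrile are -6.1 kcal/mol (the ethyl member) and -5.2 kcal/mol (the chloro member): a difference of 0.9 kcal/mol, too close to call. Run the chloro member's reaction forwards and the ethyl member's backwards, on paper: the energy of that exchange is the chloro member's reaction energy less the ethyl member's. The step from the gas phase to the conductor-like model of acetonitrile changes the reaction energy of the ethyl member by -0.1 kcal/mol and that of the chloro member by -0.4 kcal/mol; the difference reads +1.2 kcal/mol in the gas phase and +0.9 kcal/mol in the conductor-like model of acetonitrile and so changes by 0.3 kcal/mol. Within the class (479 counted pairs from 470 reactions), 0.6 kcal/mol is the median size of a difference's change, 2.1 kcal/mol that of a reaction energy's shift; in eight pairs out of ten the change is 1.3 kcal/mol or less; of 337 pairs with a lower member in the gas phase, that member is still the lower in the conductor-like model of acetonitrile in 318, the other one in 1, and the call is too close in 18; this pair is part of that count. Given a further pair from this class, carry the difference in the gas phase over unchanged; eight times out of ten the difference in the conductor-like model of acetonitrile lies within 1.3 kcal/mol of that; in 318 of the 337 ranked pairs the lower member stays the same; single reaction energies are shifted at least twice as much, 2.1 kcal/mol against 0.6 kcal/mol in the median; the 1.3 kcal/mol reflects how the differences scatter, not how accurate the continuum model is. In this pair the difference changes by 0.3 kcal/mol, within the rule's 1.3 kcal/mol; in the gas phase the lower reaction energy belongs to the ethyl member; in the conductor-like model of acetonitrile the call is too close.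

How often such an estimate holds was counted on some computed cases of the class; for further cases it may hold less often.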